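One bond has to be made and one broken in `COC[C:8](=[O:7])[CH2:4][B:2](OC)OC>>COC[C:8]([O:7][B:2](OC)OC)=[CH2:4]`: B2-O7 forms and B2-C4 breaks. As drawn, from left to right, this step is a 1,3-shift of boron from carbon to oxygen in an alpha-boryl ketone. The reactant is an open-chain ketone, and the reacting atoms lie along it in the sequence B2, C4, C8, O7, with B2 and O7 two atoms apart. O7 is the carbonyl oxygen, and its one bond partner is C8, joined to it by a double bond. C8 is the carbonyl carbon. Besides O7 it bears C4 and a methoxymethyl group, whose ether oxygen stands one carbon away from C8. C4 is a methylene carbon with two hydrogens, and it links C8 to B2. B2 is three-coordinate: besides C4 it bears two methoxy groups, each attached through its oxygen. Neither molecule holds a ring, and neither carries a formal charge. No hydrogen changes its place in this step: the two hydrogens on C4 stay there, and the methoxymethyl group and both methoxy groups remain as drawn. In the same step C8-O7 drops to a single bond, and C4-C8 rises to a double bond. What is new in the product is the bond B2-O7 and the double bond C4-C8: B2 now bears three oxygens, O7 bridges B2 and C8, and C4 is the methylene end of an alkene whose inner carbon, C8, carries the methoxymethyl group and O7. The geometries come from B3LYP-D3(BJ)/def2-SVP; the barriers, electronic energies in the gas phase, count from the reactant at its lowest located minimum. +0.3 kcal/mol: by so much this step's barrier moves from B3LYP/def2-SVP, 30.1 kcal/mol, to B3LYP-D3(BJ)/def2-SVP, 30.4 kcal/mol. Among the 64 steps of its class computed alike the median move is +0.9 kcal/mol; between +0.1 kcal/mol and +1.4 kcal/mol lie eight of ten: this step lies inside that span. The barrier at B3LYP/def2-SVP with the class's median added came within 0.8 kcal/mol of the barrier at B3LYP-D3(BJ)/def2-SVP in eight of ten or more of these steps: allow for as much on a next step of the class. On this step itself 30.1 kcal/mol with the median added gives 31.0 kcal/mol, 0.6 kcal/mol from the 30.4 kcal/mol at B3LYP-D3(BJ)/def2-SVP: within that allowance; without the median added the miss is 0.3 kcal/mol; this step is itself among the 64 steps counted.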